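Which bonds break when `COc1ccc([C:9]2=[C:4](C#N)[C@H:6]3[CH:2]=[CH:8][C@@H:7]2O3)cc1` falls apart, and how high is the barrier on each route?

Let us begin with the drawing and take it atom by atom. C6 and C7 are the two bridgehead carbons, and the ring oxygen joins them. C7 is bonded to C9, which carries the methoxyphenyl group. C6 is bonded to C4, which carries the cyano group. C9 and C4 share a double bond, and that pair forms one two-carbon bridge. C8 and C2 form the other two-carbon bridge. They share a double bond as well and carry only hydrogens, with C8 on C7 and C2 on C6. Each bridgehead is therefore attached to one carbon of the substituted bridge and one carbon of the bare bridge.

Either bridge can leave, and that is the fork. Each route breaks two bonds, both of them at the bridgeheads. Take the bare bridge leaving: C6-C2 and C7-C8 break, as in `COc1ccc([C:9]2=[C:4](C#N)[C@@H:6]3O[C@H:7]2[CH:8]=[CH:2]3)cc1>>COc1ccc(-[c:9]2[c:4](C#N)[cH:6]o[cH:7]2)cc1.[CH:2]#[CH:8]`. C8 and C2 depart as acetylene, and the oxygen ring left behind is a furan with both substituents on it, `COc1ccc(-[c:9]2[cH:7]o[cH:6][c:4]2C#N)cc1`. Now take the substituted bridge leaving: C6-C4 and C7-C9 break, as in `COc1ccc([C:9]2=[C:4](C#N)[C@H:6]3O[C@@H:7]2[CH:8]=[CH:2]3)cc1>>COc1ccc([C:9]#[C:4]C#N)cc1.o1[cH:6][cH:2][cH:8][cH:7]1`. C9 and C4 depart as an alkyne with the methoxyphenyl group at one end and the cyano group at the other, `COc1ccc(C#CC#N)cc1`, and plain furan stays behind, `c1ccoc1`. The reactants drawn for the two routes are mirror images, but either enantiomer can take either route.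

What could one say from the structures alone? The forecaster reasoned that the alkyne from the substituted bridge would be strongly stabilized as it forms. It thought that the bonds broken on that route would be the weaker ones because the groups on C4 and C9 should delocalize the radical-like character of the transition state. It argued that extruding acetylene would offer no such stabilization. The forecaster expected that loss of the more substituted bridge would have the lower barrier. It also guessed a size for the gap between the two barriers.

What follows is electronic energy at ωB97M-V/def2-TZVP on geometries from B3LYP-D3(BJ)/def2-SVP in the gas phase wherever nothing else is named, with each barrier counted from the reactant at its lowest located minimum. The blind forecast that the loss of more substituted bridge path would have the lower barrier holds: the barrier in electronic energy above the reactant at its lowest located minimum at ωB97M-V/def2-TZVP//B3LYP-D3(BJ)/def2-SVP in the gas phase on the loss of less substituted bridge path, 44.0 kcal/mol, is higher than that on the loss of more substituted bridge path, 40.2 kcal/mol. As for the size of the gap, the blind forecast of 5.0 kcal/mol for the gap by which the loss of more substituted bridge path would lie below the other, both barriers taken in electronic energy above the reactant at its lowest located minimum at ωB97M-V/def2-TZVP//B3LYP-D3(BJ)/def2-SVP in the gas phase, came out 1.2 kcal/mol too large, which counts as a hit. Put as a single figure, the barrier in electronic energy above the reactant at its lowest located minimum at ωB97M-V/def2-TZVP//B3LYP-D3(BJ)/def2-SVP in the gas phase of the loss of less substituted bridge path lies 3.8 kcal/mol above that of the loss of more substituted bridge path. The loss of more substituted bridge path is favoured over the loss of less substituted bridge path, of the paths computed.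

Next, what do the two transition states look like? Bond orders are Wiberg bond orders in the IAO basis and charges are IAO charges, at B3LYP-D3(BJ)/def2-SVP. The transition state is late in both paths. Start with the bare bridge and its two breaking bonds. Here C6-C2 has made 60% of its change in bond order at the transition state of the loss of less substituted bridge path, and C7-C8 has made 62% of its change in bond order. At the transition state of the loss of less substituted bridge path, C7-C8 and C6-C2 are about equally far along. Now turn to the substituted bridge and its own pair of bonds. There C6-C4 has made 65% of its change in bond order at the transition state of the loss of more substituted bridge path, and C7-C9 has made 55% of its change in bond order.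

What about the charges at those two saddle points? At the bridgeheads, the two paths are about the same in the charge on C6 and the charge on C7, all at the transition state. The departing carbons are the place to look next. On the substituted bridge the calculation finds a charge of -0.01 e on C9 at the transition state of the loss of more substituted bridge path and a charge of -0.14 e on C4. On the bare bridge the optimised structure carries a charge of -0.21 e on C8 at the transition state of the loss of less substituted bridge path and a charge of -0.21 e on C2.

And what of the separated products on each side of the fork? The reaction energy in electronic energy between the separate, relaxed molecules of the two sides at ωB97M-V/def2-TZVP//B3LYP-D3(BJ)/def2-SVP in the gas phase on the loss of less substituted bridge path, 20.2 kcal/mol, is higher than that on the loss of more substituted bridge path, 17.3 kcal/mol. Finally, for a second reading of the two barriers, the barrier in electronic energy above the reactant at its lowest located minimum at B3LYP-D3(BJ)/def2-SVP in the gas phase on the loss of less substituted bridge path, 40.4 kcal/mol, is higher than that on the loss of more substituted bridge path, 33.5 kcal/mol.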